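I read the drawing first: `O=[N+]([O-])c1ccc([C:2]#[N+:6][O-:3])cc1.Cl[CH:4]=[CH2:8]>>O=[N+]([O-])c1ccc([C:2]2=[N:6][O:3][CH2:8][C@@H:4]2Cl)cc1`. C2 carries the aromatic ring, and a nitro group stands para to it on that ring. C2 is tied to N6 by a triple bond. N6 bears a positive charge and is tied to O3, which bears a negative one. On the other molecule, C4 carries the chlorine and one hydrogen. C8 is a bare methylene end, and C4-C8 is drawn double. On the right I count a five-membered ring: C2, N6, O3, C8 and C4. The chlorine stays on C4. Two bonds form: C2-C4 and O3-C8. C4-C8 drops to a single bond. C2-N6 is drawn double on the right.

As drawn, from left to right, this step is a 1,3-dipolar cycloaddition of a nitrile oxide to an alkene.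

How high is the climb? The forecaster reasoned that the nitro group would make the dipole more electrophilic. That should help a little with this alkene. The forecaster argued that the alkene was no especially activated partner. It thought the chlorine would add some cost at C4. The forecaster guessed a barrier from these points.

And the overall step? The forecaster reasoned that two new sigma bonds would replace two pi bonds. It thought the new ring would be stable, and it expected the loss of the dipole's charge separation to be favourable. The forecaster concluded that the step should release energy.

Now I need a number. Here the level is ωB97M-V/def2-TZVP//B3LYP-D3(BJ)/def2-SVP in the gas phase, energies are told in electronic energy and a barrier is measured from the separated molecules, save where something else is named. The calculation puts the saddle point at a 15.0 kcal/mol barrier in electronic energy above the separated molecules at ωB97M-V/def2-TZVP//B3LYP-D3(BJ)/def2-SVP in the gas phase. The blind forecast of 13.0 kcal/mol for the barrier in electronic energy above the separated molecules at ωB97M-V/def2-TZVP//B3LYP-D3(BJ)/def2-SVP in the gas phase lies 2.0 kcal/mol under the calculated value and counts as a hit.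

I move on from the bare electronic energy, one kind at a time. Zero-point energy comes first, and I write down a 15.9 kcal/mol barrier in electronic energy with zero-point energy above the separated molecules at ωB97M-V/def2-TZVP//B3LYP-D3(BJ)/def2-SVP in the gas phase. Enthalpy is next, with a 15.3 kcal/mol barrier in enthalpy above the separated molecules at ωB97M-V/def2-TZVP//B3LYP-D3(BJ)/def2-SVP in the gas phase.

The free energy of activation is the difference in Gibbs free energy between the saddle point and the starting molecules, the quantity that governs the rate of the step. The harmonic treatment brings a 28.1 kcal/mol barrier in free energy (harmonic, 1 atm) above the separated molecules at ωB97M-V/def2-TZVP//B3LYP-D3(BJ)/def2-SVP in the gas phase. With the low modes treated apart, I have a 28.6 kcal/mol barrier in free energy (low modes after Grimme, 1 atm) above the separated molecules at ωB97M-V/def2-TZVP//B3LYP-D3(BJ)/def2-SVP in the gas phase. Now I change the standard state and note a 26.2 kcal/mol barrier in free energy (harmonic, 1 M) above the separated molecules at ωB97M-V/def2-TZVP//B3LYP-D3(BJ)/def2-SVP in the gas phase. The low modes treated apart once more leave a 26.7 kcal/mol barrier in free energy (low modes after Grimme, 1 M) above the separated molecules at ωB97M-V/def2-TZVP//B3LYP-D3(BJ)/def2-SVP in the gas phase.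

I turn to the level of theory and keep the geometries fixed. One set of structures, the saddle point and the minima on both sides as optimised at B3LYP-D3(BJ)/def2-SVP, gives a barrier in electronic energy above the separated molecules in the gas phase of 9.9 kcal/mol at B3LYP-D3(BJ)/def2-SVP, 18.1 kcal/mol at M06-2X/def2-TZVP, 15.5 kcal/mol at ωB97X-D/6-311+G(d,p), 14.3 kcal/mol at ωB97X-D/def2-SVP and 15.0 kcal/mol at ωB97M-V/def2-TZVP. I set each one against the geometry's own level, one at a time. From B3LYP-D3(BJ)/def2-SVP to ωB97X-D/def2-SVP//B3LYP-D3(BJ)/def2-SVP the barrier, counted from the separated molecules, rises by 4.4 kcal/mol; both barriers are in electronic energy in the gas phase. Next, from B3LYP-D3(BJ)/def2-SVP to ωB97X-D/6-311+G(d,p)//B3LYP-D3(BJ)/def2-SVP the barrier, counted from the separated molecules, rises by 5.6 kcal/mol; both barriers are in electronic energy in the gas phase. Then, from B3LYP-D3(BJ)/def2-SVP to M06-2X/def2-TZVP//B3LYP-D3(BJ)/def2-SVP the barrier, counted from the separated molecules, rises by 8.2 kcal/mol; both barriers are in electronic energy in the gas phase.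

Where does the step lead? The path ends with a -45.3 kcal/mol reaction energy in electronic energy between the minima at the two ends of the path at ωB97M-V/def2-TZVP//B3LYP-D3(BJ)/def2-SVP in the gas phase. The geometry's own level has a -37.0 kcal/mol reaction energy in electronic energy between the minima at the two ends of the path at B3LYP-D3(BJ)/def2-SVP in the gas phase. The two sides have a -49.7 kcal/mol reaction energy in electronic energy between the separate, relaxed molecules of the two sides at ωB97M-V/def2-TZVP//B3LYP-D3(BJ)/def2-SVP in the gas phase. The blind forecast of -40.0 kcal/mol for the reaction energy in electronic energy between the separate, relaxed molecules of the two sides at ωB97M-V/def2-TZVP//B3LYP-D3(BJ)/def2-SVP in the gas phase lies 9.7 kcal/mol over the calculated value.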